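Start with what sits on the reacting atoms in `C[N:1]=[N+:2]=[N-:9].CC[C:3](C)=[CH2:4]>>CC[C@:3]1(C)[N:1](C)[N:2]=[N:9][CH2:4]1`: N1 of the azide `C[N:1]=[N+:2]=[N-:9]` bears a methyl group, N9 at the far end of the chain bears no group, C3 of the alkene `[CH2:4]=[C:3](C)CC` bears a methyl and an ethyl group, and C4 is a methylene end.

As drawn, from left to right, this step is a 1,3-dipolar cycloaddition of an azide to an alkene.

Two bonds form: N1-C3 and N9-C4. Note the pairing: the methyl-bearing nitrogen N1 goes onto the carbon with the two alkyl groups, N9 onto the methylene end. N1-N2 drops to a single bond, and C3-C4 drops to a single bond. The azide is drawn with a formal positive charge on N2 and a formal negative charge on N9; the product `CC[C@@:3]1(C)[CH2:4][N:9]=[N:2][N:1]1C` is drawn with no formal charges. Its five-membered ring runs C3, N1, N2, N9, C4. C3 now bears four different groups, and the drawing fixes one configuration there.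

Every structure stays as optimised in the gas phase; a solvent model changes the energy alone; all barriers rest on electronic energies from B3LYP-D3(BJ)/def2-SVP; barriers are heights above the separated molecules. The barrier of this step is 14.6 kcal/mol in the gas phase, 15.3 kcal/mol in a conductor-like polarizable continuum model of toluene: a change of +0.7 kcal/mol. Among the steps counted for the class, 759 in all, the shift of the barrier has +0.9 kcal/mol as its median and +0.4 kcal/mol to +1.6 kcal/mol as the span of eight in ten; this step is one of the counted; it lies within that span. If a further step of this class is in question, the estimate of the barrier in the conductor-like model of toluene is the value in the gas phase plus 0.9 kcal/mol, the margin being 0.7 kcal/mol (so far does the span reach from its median); no error of a continuum model is in that margin, only the spread of the shift; more than half of the median shift is margin here (0.7 kcal/mol of 0.9 kcal/mol): the direction carries to a further step, the size much less so. With this step's own numbers the rule reads 14.6 kcal/mol plus 0.9 kcal/mol, or 15.5 kcal/mol; in the conductor-like model of toluene the calculation finds 15.3 kcal/mol, so that 0.2 kcal/mol lies between the two, inside the margin; with nothing added the gap would be 0.7 kcal/mol.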